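In `CC(=O)N(C)[C:1](=[CH2:6])[CH-:4][N+:3]#[C:7]C>>CC(=O)N(C)[C:1]1=[CH:4][N:3]=[C:7](C)[CH2:6]1`, C7-C6 has to be made, C1-C6 drops to a single bond, C7-N3 goes from triple to double, and C4-C1 rises to a double bond. As drawn, from left to right, this step is a 1,5-electrocyclisation of a C-vinyl nitrile ylide.

What is the reactant? The reactant `[CH2:6]=[C:1]([CH-:4][N+:3]#[C:7]C)N(C)C(C)=O` is an open chain that carries two formal charges. C4 bears the negative charge and one hydrogen. N3, its neighbour, bears the positive charge and is joined to C7 by a triple bond. On the other side of C4 stands C1, joined by a double bond to the methylene end, C6.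

What sits at the reacting atoms? C1 carries a nitrogen substituent, and that nitrogen bears a methyl group and an acetyl group. C7 carries a methyl group. C6 carries only its two hydrogens beyond its bond to C1.

How do the ends of the chain meet? The chain runs C6, C1, C4, N3, C7, and its two ends are C6 and C7. Joining these two ends closes a ring.

What is new in the product? The product `CC(=O)N(C)[C:1]1=[CH:4][N:3]=[C:7](C)[CH2:6]1` carries no formal charge and holds a five-membered ring with one nitrogen atom. Every connection drawn in the reactant stands in the product as well. C6 is now a ring methylene between C1 and C7. The acetyl group, the methyl group on the substituent nitrogen and the methyl group on C7 all stand outside the ring.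

Gas phase, electronic energies, barriers from the reactant at its lowest located minimum; the geometries come from B3LYP-D3(BJ)/def2-SVP. Between B3LYP/def2-SVP and B3LYP-D3(BJ)/def2-SVP this step's barrier moves by -1.4 kcal/mol: from 12.5 kcal/mol to 11.1 kcal/mol. Eight of ten of the 66 steps of its class computed alike show a move between -1.5 kcal/mol and -0.2 kcal/mol, with a median of -0.8 kcal/mol: this step lies inside that span. In eight of ten or more of these steps the class's median, added to the barrier at B3LYP/def2-SVP, gave the barrier at B3LYP-D3(BJ)/def2-SVP to within 0.7 kcal/mol: on a next step of the class computed alike allow for that much. For this step too the sum came within the allowance: 11.7 kcal/mol, 0.6 kcal/mol from its barrier at B3LYP-D3(BJ)/def2-SVP; without the median added the miss is 1.4 kcal/mol; this step is itself among the 66 steps counted.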